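The question is how high the barrier of the step `C[C:1](=[CH2:3])[O:5][CH2:4]/[CH:6]=[CH:7]/Oc1ccccc1>>C[C:1]([CH2:3][C@H:7](Oc1ccccc1)[CH:6]=[CH2:4])=[O:5]` stands, and which number "the barrier" means.

In the reactant, C1 carries a methyl group, O5 and, by a double bond, the methylene end C3. O5 is bonded to the methylene carbon C4, C4 to C6, and C6 by a double bond to C7. C7 bears the phenoxy group. As drawn, from left to right, this step is a Claisen-type [3,3]-sigmatropic rearrangement of an allyl vinyl or allyl aryl ether, sulfide or amine. C3-C7 forms and O5-C4 breaks. C1-O5 and C4-C6 each rise to a double bond; C3-C1 and C6-C7 each drop to a single bond. The reacting atoms form a ring of six atoms at the saddle point, in the boat shape.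

The forecaster reasoned that a boat arrangement would cost energy against a chair. It reasoned that the phenoxy group on C7 should lower the barrier against the parent system by supporting partial positive character at C7. The same group should also add contact within the boat. The forecaster concluded that the barrier would come from the parent value, plus the boat cost, minus that help. The forecaster reasoned that turning a carbon-carbon double bond into a carbon-oxygen double bond should release energy. It thought that the enol ether's lost conjugation with the phenoxy oxygen would reduce that release, and it thought the same of a terminal, less substituted product alkene.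

To fix terms, unless something else is named, an energy here is an electronic energy at ωB97M-V/def2-TZVP on geometries from B3LYP-D3(BJ)/def2-SVP in the gas phase and a barrier is counted from the reactant at its lowest located minimum. The calculation arrives at a barrier that comes to 33.9 kcal/mol above the reactant at its lowest located minimum, in electronic energy at ωB97M-V/def2-TZVP//B3LYP-D3(BJ)/def2-SVP in the gas phase. The blind forecast of 32.0 kcal/mol for the barrier in electronic energy above the reactant at its lowest located minimum at ωB97M-V/def2-TZVP//B3LYP-D3(BJ)/def2-SVP in the gas phase proved 1.9 kcal/mol too low, which counts as a hit.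

Taking zero-point energy on board gives a barrier that comes to 32.3 kcal/mol above the reactant at its lowest located minimum, in electronic energy with zero-point energy at ωB97M-V/def2-TZVP//B3LYP-D3(BJ)/def2-SVP in the gas phase. The enthalpy picture has a barrier that comes to 32.0 kcal/mol above the reactant at its lowest located minimum, in enthalpy at ωB97M-V/def2-TZVP//B3LYP-D3(BJ)/def2-SVP in the gas phase. Free energy brings a barrier that comes to 33.4 kcal/mol above the reactant at its lowest located minimum, in free energy (harmonic, 1 atm) at ωB97M-V/def2-TZVP//B3LYP-D3(BJ)/def2-SVP in the gas phase. Treating the low modes after Grimme yields a barrier that comes to 32.9 kcal/mol above the reactant at its lowest located minimum, in free energy (low modes after Grimme, 1 atm) at ωB97M-V/def2-TZVP//B3LYP-D3(BJ)/def2-SVP in the gas phase. For a dissolved species the standard state of a free energy is the reference of unit molar concentration, and for a gas it is a reference of unit pressure. Under the molar standard state the saddle point stands at a barrier that comes to 33.4 kcal/mol above the reactant at its lowest located minimum, in free energy (harmonic, 1 M) at ωB97M-V/def2-TZVP//B3LYP-D3(BJ)/def2-SVP in the gas phase. With the low modes after Grimme, the molar figure is a barrier that comes to 32.9 kcal/mol above the reactant at its lowest located minimum, in free energy (low modes after Grimme, 1 M) at ωB97M-V/def2-TZVP//B3LYP-D3(BJ)/def2-SVP in the gas phase.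

Now the level of theory: one set of structures, the saddle point and the minima on both sides as optimised at B3LYP-D3(BJ)/def2-SVP, gives a barrier in electronic energy above the reactant at its lowest located minimum in the gas phase of 27.8 kcal/mol at B3LYP-D3(BJ)/def2-SVP, 30.9 kcal/mol at B3LYP/6-31G(d), 31.6 kcal/mol at PBE0-D3(BJ)/def2-SVP, 33.4 kcal/mol at ωB97X-D/def2-TZVP and 33.9 kcal/mol at ωB97M-V/def2-TZVP. Taken one at a time, from B3LYP-D3(BJ)/def2-SVP to B3LYP/6-31G(d)//B3LYP-D3(BJ)/def2-SVP the barrier, counted from the reactant at its lowest located minimum, rises by 3.1 kcal/mol; both barriers are in electronic energy in the gas phase. Likewise, from B3LYP-D3(BJ)/def2-SVP to PBE0-D3(BJ)/def2-SVP//B3LYP-D3(BJ)/def2-SVP the barrier, counted from the reactant at its lowest located minimum, rises by 3.8 kcal/mol; both barriers are in electronic energy in the gas phase. In the same way, from B3LYP-D3(BJ)/def2-SVP to ωB97X-D/def2-TZVP//B3LYP-D3(BJ)/def2-SVP the barrier, counted from the reactant at its lowest located minimum, rises by 5.6 kcal/mol; both barriers are in electronic energy in the gas phase.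

The step ends at the product `C=C[C@H](CC(C)=O)Oc1ccccc1`. The path shows a reaction energy of -17.5 kcal/mol between the minima at the two ends of the path, in electronic energy at ωB97M-V/def2-TZVP//B3LYP-D3(BJ)/def2-SVP in the gas phase. The path also shows a reaction energy of -16.7 kcal/mol between the minima at the two ends of the path, in electronic energy at B3LYP-D3(BJ)/def2-SVP in the gas phase. The two species show a reaction energy of -19.4 kcal/mol between the reactant and the product, each at its lowest located minimum, in electronic energy at ωB97M-V/def2-TZVP//B3LYP-D3(BJ)/def2-SVP in the gas phase. The blind forecast of -15.0 kcal/mol for the reaction energy in electronic energy between the reactant and the product, each at its lowest located minimum at ωB97M-V/def2-TZVP//B3LYP-D3(BJ)/def2-SVP in the gas phase proved 4.4 kcal/mol too high.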